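A: In `c1cc(ncc1)-[c:3]1[cH:9]sc(Nc2cc(ccc2)OC)n1.[CH3:1]>>c1c(OC)cc(cc1)NC1=N[C:3](c2ncccc2)[C@H:9]([CH3:1])S1` one bond has to be made, C9-C1, and the drawing marks none as broken.

B: And the ring?

A: C3-C9 turns into a single bond. In the substrate it is part of the aromatic ring; in the product C9 carries the methyl group and a hydrogen, and C3 is the radical centre.

A: The step is an addition of a small carbon radical to a carbon of a five-membered aromatic ring.

B: What sits on the reacting atoms?

A: C9 bears one hydrogen and is bonded to the ring sulfur and to C3. C3 bears the pyridine ring, joined through the carbon next to the pyridine nitrogen, and is bonded to the ring nitrogen. The remaining ring carbon, between sulfur and nitrogen, carries the amino nitrogen with its methoxyphenyl group.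

B: How close does the methyl carbon C1 come to C9 at the saddle point, and how long is C3-C9 there?

A: The calculation shows C9-C1 at 2.33 Å in the transition state, beside C3-C9 measuring 1.38 Å at the saddle.

B: And on the two sides?

A: Flanking that are C3-C9 at 1.35 Å at the path's start and C3-C9 at 1.51 Å at the end of the path, beside C9-C1 of length 1.53 Å at the product end.

B: How high is the barrier, then?

A: For energies, take the setting: gas-phase free energy (low modes treated after Grimme, at 298 K and 1 atm), with barriers measured from the separated molecules. The neural network potential OrbMol v2 yielded both energies and geometries. This step has a barrier that comes to 15.3 kcal/mol. The barrier rests on a single initial conformer.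

B: And where does the step finish?

A: The balance is a -23.1 kcal/mol reaction energy between the isolated, relaxed molecules of both sides. The potential was trained to match ωB97M-V in def2-TZVPD. A correction fitted to DFT on like steps raised the energy of the separated reactants by four tenths of a kcal/mol.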